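Question: for the ring closure `C/[CH:9]=[C:5](\C)[N:3]=[N+:6]=[N-:1]>>C[CH:9]1[N:1]=[N:6][N:3]=[C:5]1C`, how high is the barrier, how long is the forming bond at the saddle point, and where on the path does the saddle point lie?

The forecaster could see the two drawn structures, the list of bonds that change, the method and the medium. It could see no energy, no distance and no bond order from the calculation.

The structures themselves say this. In `C/[CH:9]=[C:5](\C)[N:3]=[N+:6]=[N-:1]` an azide group hangs on C5 through N3, and C5 is doubly bonded to C9. C5 and C9 each carry a methyl group, and C9 also carries a hydrogen. In `C[CH:9]1[N:1]=[N:6][N:3]=[C:5]1C` the terminal nitrogen N1 is joined to C9, so C9, C5, N3, N6 and N1 make a ring of five atoms. C9-N1 forms. C9-C5 drops to a single bond. C5-N3 rises to a double bond. N6-N3 drops to a single bond.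

On the barrier, the forecaster reasoned that the azide would have to bend at N6 on the way up, and it reasoned that this bending should cost energy. The forecaster thought that the alkene would also give up some of its conjugation with the azide nitrogen. Against these costs, it reasoned that a ring of five atoms should close with ease and, mistakenly, that no rotation about the double bond would be needed, when in fact C9 must twist about that bond as the ring closes. The methyl group on C9 was expected to add something to the barrier, and the one on C5 was expected to be a spectator. From this balance the forecaster guessed a barrier of middling height.

On the geometry, the forecaster assumed that the main work up to the saddle point would be the bending of the azide and the pyramidalization of C9. It reasoned that the new bond should therefore still be long there. The forecaster judged that the transfer of bond order and the shape of the ring would both stand midway between chain and ring, so it guessed a central position.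

Now the calculation, geometry before energy. The path has a single stage. The saddle point has a single imaginary frequency of 462i cm-1. The calculation gives a C9-N1 distance of 2.22 Å at the transition state, against a C9-N1 distance of 1.47 Å at the product end of the path.

How far have the bonds changed at that point? A word on definitions: the bond orders are of Wiberg's kind, in the IAO basis and the charges are IAO charges, at B3LYP-D3(BJ)/def2-SVP. The calculation gives a bond order of 0.41 for C9-N1 at the transition state, and C9-N1 stands at 37% of its change in bond order. Along the carbon side of the ring it gives a bond order of 1.41 for C9-C5 and a bond order of 1.37 for C5-N3. Within the azide it gives a bond order of 2.14 for N6-N1 and a bond order of 1.25 for N6-N3.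

For the energies a convention is needed: what follows is electronic energy at ωB97M-V/def2-TZVP on geometries from B3LYP-D3(BJ)/def2-SVP in the gas phase wherever nothing else is named, with each barrier counted from the minimum at the reactant end of the path. The calculation gives a 32.0 kcal/mol barrier in electronic energy above the minimum at the reactant end of the path at ωB97M-V/def2-TZVP//B3LYP-D3(BJ)/def2-SVP in the gas phase. For the step as a whole it gives a reaction energy of -13.3 kcal/mol in electronic energy between the minima at the two ends of the path at ωB97M-V/def2-TZVP//B3LYP-D3(BJ)/def2-SVP in the gas phase.

The verdicts, item by item. On the height of the climb: the blind forecast of 26.0 kcal/mol for the barrier in electronic energy above the minimum at the reactant end of the path at ωB97M-V/def2-TZVP//B3LYP-D3(BJ)/def2-SVP in the gas phase came out 6.0 kcal/mol too low. On the new bond: the blind forecast of 2.05 Å for C9-N1 at the transition state came out 0.17 Å too short. On the place of the saddle point along the path: the blind forecast that the transition state would be central does not hold: the saddle point is early.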